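The bonds to be made in `CC[C:4]#[N+:5][S-:8].CN(C)[C:1]#[N:6]>>CC[c:4]1[n:5][s:8][c:1](N(C)C)[n:6]1` are C4-N6 and S8-C1. Both join one molecule to the other, and nothing falls away: every atom on the left turns up on the right. C4 stays joined to N5, N5 stays joined to S8, and C1 stays joined to N6. In the nitrile sulfide, C4 carries an ethyl group and has a triple bond to N5; N5 bears the formal positive charge and S8, at the other end, the formal negative one. In the other molecule, C1 carries a dimethylamino group and has a triple bond to N6. The product holds a five-membered ring of one sulfur, two nitrogens and two carbons, with no formal charge left on it. In that ring C4 stands between N5 and N6, C1 stands between N6 and S8, and the ethyl and dimethylamino groups stay on the carbons that carried them.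

The step drawn here, read from left to right, is a 1,3-dipolar cycloaddition of a nitrile sulfide to a cyano group.

Read from the drawing alone, three things stay open: what the two new links measure along the way, where the transition state lies and how high it stands. Throughout, the level is B3LYP-D3(BJ)/def2-SVP in the gas phase, the energies are given in electronic energy and a barrier is counted from the complex of the two partners, unless something else is named. Also, by bond order is meant the Wiberg bond order in the IAO basis.

The atoms to read are C4 with N6 and S8 with C1. What do C4-N6 and S8-C1 measure partway along? 24% of the way along the stretch of the path in which the bonds change, the electronic energy at B3LYP-D3(BJ)/def2-SVP in the gas phase lies 14.6 kcal/mol above the complex of the two partners; C4-N6 measures 1.99 Å (bond order 0.32), S8-C1 measures 2.86 Å (0.16).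

Where does the transition state lie? The transition state comes at 27% of the stretch of the path in which the bonds change. Is that early or late? Early or late is judged here by the bond orders: on average the two forming bonds have come 23% of their way at the transition state (early under 40%, late over 60%), which makes it early; the place on the way, in per cent of the stretch, is a second measure.

How high does the path go? The calculation puts the top at a barrier of 14.7 kcal/mol above the complex of the two partners, in electronic energy at B3LYP-D3(BJ)/def2-SVP in the gas phase. A second level of theory on the same geometry gives a barrier of 16.5 kcal/mol above the complex of the two partners, in electronic energy at ωB97M-V/def2-TZVP//B3LYP-D3(BJ)/def2-SVP in the gas phase. The path runs in one stage.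

Back to the same atoms, C4 with N6 and S8 with C1. What do C4-N6 and S8-C1 measure where the stretch of change runs out? 100% of the way along the stretch of the path in which the bonds change, the electronic energy at B3LYP-D3(BJ)/def2-SVP in the gas phase lies 32.3 kcal/mol below the complex of the two partners; C4-N6 measures 1.38 Å (bond order 1.19), S8-C1 measures 1.88 Å (1.02). The point at 100% of that stretch is not the path's end: its energy stands 15.2 kcal/mol above the minimum at the product end of the path. The step as drawn has a reaction energy of -47.5 kcal/mol between the minima at the two ends of the path, in electronic energy at B3LYP-D3(BJ)/def2-SVP in the gas phase.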